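Reading this one as a chemist who plans syntheses, I start where the forecaster started. It could see the structures and which bonds change. It could see no energy, no length and no charge. The drawing was this: `C1CC1[N+:2](=[CH2:1])[O-:3].COC(=O)CC[C:8]#[CH:6]>>COC(=O)CC[C:8]1=[CH:6][O:3][N:2](C2CC2)[CH2:1]1`. As drawn, from left to right, this step is a 1,3-dipolar cycloaddition of a nitrone to an alkyne. Partner A is `[CH2:1]=[N+:2]([O-:3])C1CC1`, which bears C1, N2 and O3, and partner B is `[CH:6]#[C:8]CCC(=O)OC`, which bears C6 and C8.

Take the drawing piece by piece. In partner A, C1 is a methylene end with no substituent, and N2 bears a cyclopropyl group. In the drawing N2 carries a plus charge and O3 a minus charge. In partner B, C6 carries one hydrogen, and C8 carries a chain that ends in the methyl ester group. Two bonds form, C1-C8 and O3-C6, and C1-N2 drops to a single bond. The product ring holds five atoms. In it C6 and C8 are joined by a double bond, and neither N2 nor O3 has a formal charge.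

The forecaster reasoned that C1 would be open and, mistakenly, that it would be nucleophilic: the carbon of a nitrone is its electrophilic end. The forecaster judged the ester group too remote to polarize the triple bond much, and it concluded that partner B would act as an unactivated alkyne. The forecaster argued that the chain on C8 would stand near the forming carbon-carbon bond, and that this orientation would be somewhat more demanding than the other one. The forecaster then guessed a figure for the barrier above the complex of the two partners. The forecaster mistook C1 for the better nucleophilic end, which in a nitrone is the oxygen, and it expected C1-C8 to be the shorter of the two forming distances at the saddle point. The forecaster guessed a length for each. The forecaster pictured both distances still far from their final values and the alkyne only modestly bent, and it concluded that the transition state would be central.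

Now to the calculation. For the energies that come next, the setting, unless another is named: electronic energy, ωB97M-V/def2-TZVP//B3LYP-D3(BJ)/def2-SVP, the gas phase, with a barrier measured from the complex of the two partners. Two barriers are on hand. One is a barrier of 7.5 kcal/mol at B3LYP-D3(BJ)/def2-SVP in the gas phase, in electronic energy, above the separated molecules. The other is a barrier of 20.6 kcal/mol at ωB97M-V/def2-TZVP//B3LYP-D3(BJ)/def2-SVP in the gas phase, in electronic energy, above the complex of the two partners. The blind forecast of 18.0 kcal/mol for the barrier in electronic energy above the complex of the two partners at ωB97M-V/def2-TZVP//B3LYP-D3(BJ)/def2-SVP in the gas phase came out 2.6 kcal/mol too low. The step as a whole ends with a -39.3 kcal/mol reaction energy at ωB97M-V/def2-TZVP//B3LYP-D3(BJ)/def2-SVP in the gas phase, in electronic energy, between the minima at the two ends of the path.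

What goes into the climb? Each partner has to change shape to reach the saddle point. The electronic distortion energy of partner A at B3LYP-D3(BJ)/def2-SVP in the gas phase, 13.1 kcal/mol, and that of partner B, 12.4 kcal/mol, are about the same. Against that stands an electronic interaction energy of -18.1 kcal/mol between the two distorted partners at the transition state at B3LYP-D3(BJ)/def2-SVP in the gas phase. The frontier orbitals come next. Partner A has the HOMO of partner A at -6.1 eV at B3LYP-D3(BJ)/def2-SVP and the LUMO of partner A at -0.7 eV at B3LYP-D3(BJ)/def2-SVP. Partner B has the HOMO of partner B at -7.3 eV at B3LYP-D3(BJ)/def2-SVP and the LUMO of partner B at 0.1 eV at B3LYP-D3(BJ)/def2-SVP. The gap from the HOMO of partner A to the LUMO of partner B at B3LYP-D3(BJ)/def2-SVP, 6.3 eV, is smaller than the gap from the HOMO of partner B to the LUMO of partner A at B3LYP-D3(BJ)/def2-SVP, 6.6 eV.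

Now the geometry of the saddle point itself. The optimised structure has a C1-C8 distance of 2.14 Å at the transition state. The forecast of 2.15 Å for C1-C8 came out 0.01 Å too long, which counts as a hit. The same structure has an O3-C6 distance of 2.12 Å. The forecast of 2.30 Å for O3-C6 came out 0.18 Å too long. For comparison, the finished ring has a C1-C8 distance of 1.52 Å at the product end of the path and an O3-C6 distance of 1.36 Å.

Lengths are one measure, and electrons are another. By bond order is meant the Wiberg bond order in the IAO basis, by charge the IAO charge, at B3LYP-D3(BJ)/def2-SVP. Charge moves between the partners on the way up: partner A has given up 0.03 e of charge at the transition state, and partner B has taken up 0.03 e of charge at the transition state. On O3 the calculation has -0.53 e on O3 at the reactant end of the path and then -0.44 e on O3 at the transition state. On C6, the other end of that new bond, it has -0.23 e on C6 at the reactant end of the path and then -0.17 e on C6 at the transition state.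

Last comes the state of the bonds. Along the path the bonds change in one stage. The bond order of C1-C8 at the transition state, 0.37, and that of O3-C6, 0.33, are about the same. The bonds of the partners themselves show a bond order of 1.38 for C1-N2 at the transition state, a bond order of 2.47 for C8-C6 and a bond order of 1.22 for N2-O3. C1-C8 has covered 37% of the way to its product bond order, and O3-C6 has covered 30% of the way to its product bond order. On average the two forming bonds stand at 34% of their change in bond order, with a synchronicity of 0.90 at the transition state. As for the look of the saddle point, the blind forecast that the transition state would be central does not hold: the transition state is early.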